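The first thought on seeing `FC(F)c1cccc[n:9]1.CC(C)[C:2](=[O:1])[O:3][OH:8]>>FC(F)c1cccc[n+:9]1[O-:8].CC(C)[C:2]([OH:1])=[O:3]` would be of an oxygen handed across to a ring nitrogen. The step drawn here, read from left to right, is an oxidation of a pyridine at nitrogen to its N-oxide by a peracid. Partner A is `FC(F)c1cccc[n:9]1`, which bears N9, and partner B is `CC(C)[C:2](=[O:1])[O:3][OH:8]`, which bears O1, C2, O3, H8 and O8.

Partner A is a six-membered ring holding one nitrogen. A difluoromethyl group sits on the carbon next to N9. In partner B the isopropyl group stands on C2, which carries O1 by a double bond and O3 by a single bond. O3 is joined to O8, and O8 carries H8. On the product side N9 bears O8, and the former H8 sits on O1. Two bonds form, N9-O8 and H8-O1, and two break, O8-H8 and O8-O3. As drawn, C2-O1 drops to a single bond and O3-C2 rises to a double bond.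

The forecaster pictured the lone pair on N9 attacking O8 along the axis of the weak O8-O3 bond. It pictured H8 moving across to O1 in the same event, so that the leaving fragment would depart as a neutral acid. The forecaster reasoned that the effects of the isopropyl group on C2 should roughly cancel. The forecaster thought the main change would come from partner A. It reasoned that the two fluorines would pull electron density away and lower the energy of the nitrogen lone pair. That should leave partner A a poorer nucleophile than plain pyridine and raise the barrier somewhat. The forecaster guessed a figure for the barrier above the complex of the two partners. At the transition state the forecaster expected O8-O3 to be substantially lengthened and N9-O8 to be partly formed. It expected H8 to stay mostly on O8 and O8-H8 to be only slightly stretched. The forecaster thought the contact from H8 to O1 would still be long. The forecaster concluded that an O8-O3 break well advanced and a proton shift barely begun should give a central transition state.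

Now the calculation, and with it the energies. Unless the sentence names something else, read every energy as electronic energy at ωB97M-V/def2-TZVP on geometries from B3LYP-D3(BJ)/def2-SVP in the gas phase and every barrier as measured from the complex of the two partners. Over the whole step the calculation gives a reaction energy of -22.4 kcal/mol between the minima at the two ends of the path, in electronic energy at ωB97M-V/def2-TZVP//B3LYP-D3(BJ)/def2-SVP in the gas phase. The path has to get over a barrier of 33.1 kcal/mol above the complex of the two partners, in electronic energy at ωB97M-V/def2-TZVP//B3LYP-D3(BJ)/def2-SVP in the gas phase. The blind forecast of 19.0 kcal/mol for the barrier in electronic energy above the complex of the two partners at ωB97M-V/def2-TZVP//B3LYP-D3(BJ)/def2-SVP in the gas phase was 14.1 kcal/mol too low.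

H8 comes next. At O8, the structures along the path show O8-H8 measuring 1.00 Å at the reactant end of the path and O8-H8 measuring 1.03 Å at the transition state. The forecast of 1.07 Å for O8-H8 was 0.04 Å too long, which counts as a hit. Across at O1, the optimised structures show H8-O1 measuring 0.99 Å at the product end of the path and H8-O1 measuring 1.54 Å at the transition state. The forecast of 1.45 Å for H8-O1 was 0.09 Å too short, which counts as a hit. Set side by side, O8-H8 at the transition state, 1.03 Å, is shorter than H8-O1, 1.54 Å.

The heavy atoms remain. The peroxide link shows O8-O3 measuring 1.43 Å at the reactant end of the path and O8-O3 measuring 1.93 Å at the transition state. The link to nitrogen shows N9-O8 measuring 1.78 Å and N9-O8 measuring 1.28 Å at the product end of the path.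

Lengths alone leave the bonds hard to compare, and a second scale helps: by bond order is meant the Wiberg bond order in the IAO basis, by charge the IAO charge, at B3LYP-D3(BJ)/def2-SVP. Among the bonds being made, the bond order of N9-O8 at the transition state, 0.52, is larger than that of H8-O1, 0.20. At O8, the bond order of O8-O3 at the transition state, 0.41, is smaller than that of O8-H8, 0.66. In the acid part, the two carbon-oxygen bonds come in with O3-C2 with a bond order of 1.40 at the transition state and C2-O1 with a bond order of 1.51.

Between the two molecules, partner A has given up 0.46 e of charge at the transition state, and partner B has taken up 0.46 e of charge at the transition state. On the ring side the structures carry N9 with a charge of -0.24 e at the reactant end of the path and N9 with a charge of -0.02 e at the transition state. On the peroxide side they carry O3 with a charge of -0.18 e at the reactant end of the path and O3 with a charge of -0.41 e at the transition state.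

How far has each bond come? O8-O3 has covered 57% of the way to its product bond order, and N9-O8 has covered 39% of the way to its product bond order. For the hydrogen, H8-O1 has covered 27% of the way to its product bond order, and O8-H8 has covered 9% of the way to its product bond order. At the transition state, N9-O8 is less advanced than O8-O3. Across the set, the four forming and breaking bonds have made 33% of their change in bond order on average at the transition state. The blind forecast that the transition state would be central does not hold: the transition state is early.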